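`C1COC(C2(C3OCCO3)C[C:6](=[O+:9][O-:3])C2)O1`

We have one bond to make, C6-O3, and one to take down, C6-O9, and here is the step on the board: `C1COC(C2(C3OCCO3)C[C:6](=[O+:9][O-:3])C2)O1>>C1COC(C2(C3OCCO3)C[C:6]3(C2)[O:3][O:9]3)O1`. On the left, C6 is a member of a four-membered carbon ring and carries a double bond to O9. O9 bears the positive charge and is joined to O3, which bears the negative charge. The ring carbon opposite C6 holds two five-membered rings, each with two oxygens, and these stand unchanged on both sides of the arrow. On the right, a new three-membered ring appears, made of one carbon and two oxygens. C6-O3 forms, and C6-O9 drops to a single bond. The step drawn here, read from left to right, is a closure of a carbonyl oxide to a dioxirane.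

The saddle point and the minima on both sides are optimised at B3LYP-D3(BJ)/def2-SVP, and each other level is a single point on those geometries. Two questions stand open for us. How high is the barrier to this closure, and how far does the number differ from level to level?

Energies are given in electronic energy at B3LYP-D3(BJ)/def2-SVP in the gas phase and a barrier is counted from the reactant at its lowest located minimum, unless something else is named. On those terms, we write down a 20.4 kcal/mol barrier in electronic energy above the reactant at its lowest located minimum at B3LYP-D3(BJ)/def2-SVP in the gas phase. We begin the single points with an 18.8 kcal/mol barrier in electronic energy above the reactant at its lowest located minimum at B3LYP/6-31G(d)//B3LYP-D3(BJ)/def2-SVP in the gas phase. Beside it goes a 19.0 kcal/mol barrier in electronic energy above the reactant at its lowest located minimum at B3LYP-D3(BJ)/6-31G(d)//B3LYP-D3(BJ)/def2-SVP in the gas phase. A further basis set brings a 19.2 kcal/mol barrier in electronic energy above the reactant at its lowest located minimum at B3LYP-D3(BJ)/def2-TZVP//B3LYP-D3(BJ)/def2-SVP in the gas phase. A second functional closes the column with a 21.3 kcal/mol barrier in electronic energy above the reactant at its lowest located minimum at PBE0-D3(BJ)/def2-SVP//B3LYP-D3(BJ)/def2-SVP in the gas phase.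

Now we turn to the product side, with its new three-membered ring, and ask what the step releases. Our starting entry is a reaction energy of -21.5 kcal/mol in electronic energy between the reactant and the product, each at its lowest located minimum at B3LYP-D3(BJ)/def2-SVP in the gas phase. The single points begin with a reaction energy of -23.3 kcal/mol in electronic energy between the reactant and the product, each at its lowest located minimum at B3LYP/6-31G(d)//B3LYP-D3(BJ)/def2-SVP in the gas phase. The next entry is a reaction energy of -22.3 kcal/mol in electronic energy between the reactant and the product, each at its lowest located minimum at B3LYP-D3(BJ)/6-31G(d)//B3LYP-D3(BJ)/def2-SVP in the gas phase. Under it we put a reaction energy of -20.1 kcal/mol in electronic energy between the reactant and the product, each at its lowest located minimum at B3LYP-D3(BJ)/def2-TZVP//B3LYP-D3(BJ)/def2-SVP in the gas phase. The column ends with a reaction energy of -24.9 kcal/mol in electronic energy between the reactant and the product, each at its lowest located minimum at PBE0-D3(BJ)/def2-SVP//B3LYP-D3(BJ)/def2-SVP in the gas phase.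

Back to the barrier, and to how each single point stands against the geometry's own level, in the same order as before. Set against B3LYP-D3(BJ)/def2-SVP, B3LYP/6-31G(d)//B3LYP-D3(BJ)/def2-SVP lowers the barrier, counted from the reactant at its lowest located minimum, by 1.6 kcal/mol; both barriers are in electronic energy in the gas phase. For the second entry, set against B3LYP-D3(BJ)/def2-SVP, B3LYP-D3(BJ)/6-31G(d)//B3LYP-D3(BJ)/def2-SVP lowers the barrier, counted from the reactant at its lowest located minimum, by 1.4 kcal/mol; both barriers are in electronic energy in the gas phase. Turning to the further basis set, set against B3LYP-D3(BJ)/def2-SVP, B3LYP-D3(BJ)/def2-TZVP//B3LYP-D3(BJ)/def2-SVP lowers the barrier, counted from the reactant at its lowest located minimum, by 1.2 kcal/mol; both barriers are in electronic energy in the gas phase. For the second functional, set against B3LYP-D3(BJ)/def2-SVP, PBE0-D3(BJ)/def2-SVP//B3LYP-D3(BJ)/def2-SVP moves the barrier, counted from the reactant at its lowest located minimum, by 0.9 kcal/mol: the two values count as about the same; both barriers are in electronic energy in the gas phase.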